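Let us put both structures on the board and read them before anything else. The reactant is `CCO/[CH:5]=[CH:4]/[O:6][CH2:3]/[CH:7]=[CH:2]\C`, the product `CCO[C@H:5]([C@@H:2](C)[CH:7]=[CH2:3])[CH:4]=[O:6]`. C5 carries an ethoxy group and is doubly bonded to C4. C4 is bonded to O6, and O6 is bonded to the methylene carbon C3. C3 is attached to C7, C7 is doubly bonded to C2, and C2 carries a methyl group. So we have six atoms in a row, C5, C4, O6, C3, C7 and C2, with a double bond at each end of the chain and the oxygen inside it.

Now the product. C5 and C2 are bonded to each other there, and each of them is a stereocentre; C5 still holds its ethoxy group and C2 its methyl group. C4 has become an aldehyde carbon, and C3 is a terminal methylene of a vinyl group. Reading the difference bond by bond: C5-C2 forms. O6-C3 breaks. C4-O6 rises to a double bond, and so does C3-C7. C5-C4 drops to a single bond, and C7-C2 does likewise. At the transition state the reacting atoms form a ring of six atoms, and its shape in the calculation is a boat.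

What do we want to know? How high is the climb? Where on the path does the transition state lie? And do the carbon-carbon bond and the carbon-oxygen bond change together, or one after the other?

Two conventions, so that we all mean the same thing. For the bonding, charges are IAO charges and bond orders are Wiberg bond orders in the IAO basis. For the energies, unless something else is named, an energy here is an electronic energy at B3LYP-D3(BJ)/def2-SVP in the gas phase, and a barrier is counted from the minimum at the reactant end of the path.

We walk the path from the reactant end. At the start of the stretch we look at the distance between the two chain ends, C5 and C2, and at the link between the oxygen and its methylene carbon. In the calculation, 2% into the stretch of the path in which the bonds change, the electronic energy at B3LYP-D3(BJ)/def2-SVP in the gas phase stands at 13.1 kcal/mol above the minimum at the reactant end of the path; C5-C2 is 2.85 Å long (bond order 0.01), O6-C3 is 1.53 Å long (0.85).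

Next we ask where the top of the path stands. Along this coordinate, the transition state comes at 39% of the stretch of the path in which the bonds change. The geometry optimisation yields a barrier in electronic energy above the minimum at the reactant end of the path at B3LYP-D3(BJ)/def2-SVP in the gas phase that comes to 27.0 kcal/mol. A single-point energy on the same geometries gives a barrier in electronic energy above the minimum at the reactant end of the path at ωB97M-V/def2-TZVP//B3LYP-D3(BJ)/def2-SVP in the gas phase that comes to 34.4 kcal/mol.

Now the question of sequence, which we can put to the two sigma bonds directly. For the one, O6-C3 reaches half of its change at 29% of the stretch of the path in which the bonds change. For the other, C5-C2 reaches half of its change at 63% of that stretch. Stated as a sequence, along the path O6-C3 changes before C5-C2.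

What remains is the product end. There we look again at the same two pairs of atoms, now with the aldehyde and the vinyl group drawn in, and at the energy that the molecule has there. At the close of the stretch, 100% into the stretch of the path in which the bonds change, the electronic energy at B3LYP-D3(BJ)/def2-SVP in the gas phase stands at 2.9 kcal/mol above the minimum at the reactant end of the path; C5-C2 is 1.69 Å long (bond order 0.87), O6-C3 is 2.63 Å long (0.01).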